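`[CH3:4][OH:1].FC(F)(F)[C:3](c1ccccc1Cl)=[O:9]>>[CH2:4]=[O:1].FC(F)(F)[C@H:3](c1ccccc1Cl)[OH:9]`

`[CH3:4][OH:1].FC(F)(F)[C:3](C1OCCO1)=[O:9]>>[CH2:4]=[O:1].FC(F)(F)[C@H:3](C1OCCO1)[OH:9]`

Read from left to right, both reactions drawn here are of one class: each is an uncatalysed transfer of two hydrogens from an alcohol to a carbonyl group.

The single change between the two structures is the group on C3: a 2-chlorophenyl group in the 2-chlorophenyl member, a 1,3-dioxolan-2-yl group in the 1,3-dioxolan-2-yl member. The 2-chlorophenyl group is a benzene ring joined through one ring carbon, with a chlorine on the neighbouring ring carbon. The 1,3-dioxolan-2-yl group is a saturated ring of five atoms, two oxygens and three carbons, joined through the carbon that stands between the two oxygens. Everything else in the drawings is identical. One reactant in both members is methanol: C4 carries three hydrogens, H4 among them, and O1, which carries H1. The other reactant is a ketone, with C3 double-bonded to O9 and bearing a trifluoromethyl group beside the varied group. In both members H4-C4 breaks and H4-C3 forms, and O1-H1 breaks and H1-O9 forms. C4-O1 rises to a double bond, and C3-O9 drops to a single bond. The varied group sits directly on C3, an atom at which a bond forms, and its own bond to C3 stands in both the reactant and the product. The products are formaldehyde, from C4 and O1, and an alcohol in which C3 bears the former H4, O9 with the former H1, the trifluoromethyl group and the varied group.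

One set of geometries, from B3LYP-D3(BJ)/def2-SVP, serves both kinds of energy, and the harmonic frequencies come from there too; either member's barrier starts from the separated molecules; the barriers are given at B3LYP-D3(BJ)/def2-SVP, in the gas phase, all of them; gaps of 1.0 kcal/mol or less are left uncalled; for the free energies every molecule counts as an ideal gas at 1 atm and 298.15 K; two freely moving molecules have become one body at the saddle point, which trades translation and rotation for vibration, and the free energy counts this trade where the electronic energy does not. The 2-chlorophenyl member's barrier stands at 16.4 kcal/mol and the 1,3-dioxolan-2-yl member's at 13.8 kcal/mol in electronic energy: the two lie 2.6 kcal/mol apart, and the 1,3-dioxolan-2-yl member has the lower barrier. For the 2-chlorophenyl member the barrier in free energy is 25.7 kcal/mol, for the 1,3-dioxolan-2-yl member it is 23.7 kcal/mol; the gap is 2.0 kcal/mol, and the lower barrier is the 1,3-dioxolan-2-yl member's. The change from electronic energy to free energy moves the 2-chlorophenyl member's barrier by +9.3 kcal/mol and the 1,3-dioxolan-2-yl member's by +9.9 kcal/mol; the 1,3-dioxolan-2-yl member's barrier less the 2-chlorophenyl member's makes a gap of -2.6 kcal/mol before the change and of -2.0 kcal/mol after, a move of 0.6 kcal/mol. For the 257 pairs counted in this class, which 234 reactions make up, the median size of a barrier's move is 9.8 kcal/mol, that of a gap's move 0.5 kcal/mol; 0.9 kcal/mol or less is the move of eight gaps in ten; where the gap is called in electronic energy, in 139 pairs, the order holds in free energy in 113, turns in none and is too close to call in 26; the class's count takes in this pair too. With a further pair of the class in view, the gap in electronic energy stands for the gap in free energy, give or take 0.9 kcal/mol in eight cases of ten; the barriers themselves move at least twice as far: 9.8 kcal/mol in the median against 0.5 kcal/mol; what is counted is what the change of the kind of energy does to a pair's gap, not the error of the harmonic treatment. For this pair the gap's move is 0.6 kcal/mol: within the 0.9 kcal/mol that covers eight cases of ten; the order of the two holds, with the 1,3-dioxolan-2-yl member the lower in electronic energy as in free energy.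

How often such an estimate holds was counted on some computed cases of the class; for further cases it may hold less often.

B3LYP-D3(BJ)/def2-SVP puts the electronic barriers too low: on the same geometries ωB97M-V/def2-TZVP gives 25.9 kcal/mol for the 2-chlorophenyl member and 23.6 kcal/mol for the 1,3-dioxolan-2-yl member.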